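`C[C:2]1=[C:5](c2cccc(C#N)c2)[CH2:6]S[CH2:1]1>>C[c:2]1[c:5](-c2cccc(C#N)c2)[cH:6]s[cH:1]1.[H][H]`

`CC(C)(C)[C:5]1=[C:2](C)[CH2:1]S[CH2:6]1>>CC(C)(C)[c:5]1[c:2](C)[cH:1]s[cH:6]1.[H][H]`

The pair shown is made of two reactions of a single class: each time, from left to right as drawn, a loss of dihydrogen from a five-membered ring (a 1,4-elimination across the ring).

One group is changed between the two structures: C5 carries a 3-cyanophenyl group in the 3-cyanophenyl member and a tert-butyl group in the tert-butyl member. On the left-hand side of each reaction stands one molecule, a five-membered ring of one sulfur and four carbons, with a double bond between C2 and C5 and with C1 and C6 as methylene ends, both bonded to the sulfur. On the right-hand side stand two molecules: dihydrogen and the new ring, in which C1 and C6 each keep one hydrogen. In both members H6-H1 forms, H6-C6 breaks and C1-H1 breaks. Within the ring, C6-C5 rises to a double bond, C2-C1 rises to a double bond and C5-C2 drops to a single bond. On both sides the changed group sits on C5, an atom whose ring bonds change. C5 is also the direct neighbour of C6, which gives up H6, and it lies two ring bonds from C1, which gives up H1. In the 3-cyanophenyl member, the cyano group stands at the meta position of the phenyl ring, apart from every atom whose bonds change.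

The same structures, those optimised at B3LYP-D3(BJ)/def2-SVP, are used at both levels; either member's reaction energy is a difference between the separate, relaxed molecules of the two sides: right-hand side less left-hand side; neither the kind of energy nor the medium changes: each number is an electronic reaction energy in the gas phase; lower means further towards the negative; at 1.0 kcal/mol or less apart, two reaction energies are too close to call. The 3-cyanophenyl member's reaction energy at B3LYP-D3(BJ)/def2-SVP amounts to 16.0 kcal/mol, the tert-butyl member's to 14.1 kcal/mol, so that the tert-butyl member lies 1.9 kcal/mol lower. The reaction energies at ωB97M-V/def2-TZVP are 16.4 kcal/mol (the 3-cyanophenyl member) and 14.3 kcal/mol (the tert-butyl member): a difference of 2.1 kcal/mol, and the tert-butyl member lies lower. Run the tert-butyl member's reaction forwards and the 3-cyanophenyl member's backwards, on paper: the energy of that exchange is the tert-butyl member's reaction energy less the 3-cyanophenyl member's. Between B3LYP-D3(BJ)/def2-SVP and ωB97M-V/def2-TZVP the shifts in reaction energy are +0.4 kcal/mol for the 3-cyanophenyl member, +0.2 kcal/mol for the tert-butyl member: the difference goes from -1.9 kcal/mol to -2.1 kcal/mol, a change of 0.2 kcal/mol. For 247 counted pairs from 215 reactions of the class, by size, reaction energies shift by 1.4 kcal/mol in the median and differences change by 0.1 kcal/mol; eight in ten differences change by no more than 0.3 kcal/mol; 97 pairs can be ranked at B3LYP-D3(BJ)/def2-SVP, and at ωB97M-V/def2-TZVP the ranking is unchanged in 91, reversed in none and lost, as too close, in 6; this pair was itself counted for the class. If a further pair from the class is to be judged, the difference at B3LYP-D3(BJ)/def2-SVP serves as the estimate at ωB97M-V/def2-TZVP, to within 0.3 kcal/mol eight times out of ten; in 91 of the 97 ranked pairs the lower member stays the same; a difference changes by 0.1 kcal/mol in the median, a reaction energy on its own shifts by 1.4 kcal/mol: at least twice as much; the counts compare one setting with the other and give no verdict on either level. This pair's own difference changes by 0.2 kcal/mol between the two settings, within the rule's 0.3 kcal/mol; the ranking is the same both times: the tert-butyl member lies lower at B3LYP-D3(BJ)/def2-SVP and at ωB97M-V/def2-TZVP.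

How often such an estimate holds was counted on some computed cases of the class; for further cases it may hold less often.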